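Rings first: in compound P, `c12[cH:5][c:6]([c:2](cc1O[C@]1(C)[C@@H]([C@]32N=C(OC3)N)COCC1)F)-[c:4]1[c:8]([F:7])ncc[cH:1]1`, a pyridine ring hangs by the single bond C4-C6 from a benzene ring. That benzene ring is fused to an oxygen-containing ring, which shares an edge with a second oxygen-containing ring and carries a methyl group at the fusion, while a spiro carbon ties in an aminooxazoline ring. In compound Q, `c1c(-c2cnc3n2ccc(C(F)(F)F)n3)[cH:16][c:13]([c:9](c1)[F:14])-[c:15]1[cH:11]ccc([c:12]1[C:17]#N)F`, the single bond C15-C13 joins a pair of benzene rings, and the ring of C13 bears a fused imidazole and pyrimidine unit with a trifluoromethyl group on it. Each shows the passage of two joined aromatic rings through one plane. Where do the figures come from? Both energies and geometries are those of OrbMol v2, which is a neural network potential. What do you find beside each axis? Of the four atoms beside the axis of compound P, C8 bears a fluorine, C1 bears a hydrogen, C2 bears a fluorine and C5 bears a hydrogen. Next to the axis of compound Q, C11 bears a hydrogen, C12 bears a cyano group, C16 bears a hydrogen and C9 bears a fluorine. Compare the drawings: every ring offers a hydrogen on one flank, and the rings of C4 and C13 both offer fluorine on the other. The contrast sits on the remaining ring, with fluorine at C2 in compound P and a cyano group at C12 in compound Q. The molecules differ in more than the groups beside the axis. Which atoms meet on the way through? Going through the plane brings C8 of compound P past C5 and C1 past C2. In the flat form of compound Q C12 lines up with C16, and C11 with C9. Read with their substituents, these passages set each hydrogen against something: fluorine at both places in compound P, fluorine at one place and a cyano group at the other in compound Q. How far does the turn go? At the top the twist of one ring against the other of compound P comes to 0°; it is about 45° at the outset and about 45° at the finish. At the top the twist about C15-C13 of compound Q comes to 5°; it is about 50° at the outset and about 55° at the finish. Does the axis itself change? At the outset C15-C13 of compound Q is 1.48 Å, at the top 1.50 Å, at the finish 1.48 Å. How tight do the passing atoms get? Where C8 of compound P passes C5, the nearest approach is F7···H5 at 1.98 Å. Where C12 of compound Q passes C16, the nearest approach is C17···H16 at 2.09 Å. Where C11 of compound Q passes C9, the nearest approach is H11···F14 at 1.96 Å. The potential was fitted to ωB97M-V in def2-TZVPD. What does the turn cost you? The scale is gas-phase electronic energy, from the first minimum. The calculation yields a barrier of 4.7 kcal/mol for compound P and a saddle point 10.2 kcal/mol above the start for compound Q. One starting conformer of each molecule was followed. Now look at the ends of each path. The end minus the start of compound P is 0.3 kcal/mol, too little to call one the lower. The end of compound Q lies 3.8 kcal/mol above the start. Each molecule has a single computed transition state here, and others may exist. From these figures you can also read off a return barrier of compound Q of 6.4 kcal/mol. Now set the compounds side by side. From compound P to compound Q the barrier goes up by 5.5 kcal/mol.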